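Question: for the cycloaddition `Br[c:9]1o[cH:3][cH:8][cH:7]1.N#C/[CH:6]=[CH:2]\C#N>>N#C[C@H:6]1[C@@:9]2(Br)O[C@H:3]([CH:8]=[CH:7]2)[C@H:2]1C#N`, how does the computed barrier depend on the level at which the energy is evaluated?

Two bonds have to be made: C9-C6 forms and C3-C2 forms. Nothing is broken outright. In the drawn structures C9-C7 drops to a single bond, C8-C3 drops to a single bond, and C6-C2 drops to a single bond, while C7-C8 rises to a double bond. The four-carbon unit C9, C7, C8, C3 belongs to `Br[c:9]1o[cH:3][cH:8][cH:7]1`, where C9 carries the bromine and the ring oxygen joins C9 to C3. The two-carbon unit C6, C2 belongs to `N#C/[CH:6]=[CH:2]\C#N`, each carbon bearing a cyano group. The product `N#C[C@H:6]1[C@@:9]2(Br)O[C@H:3]([CH:8]=[CH:7]2)[C@H:2]1C#N` keeps the oxygen as a bridge between C9 and C3. At the saddle point the reacting atoms form a ring of six atoms, and its shape is exo.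

The saddle point and the minima on both sides were optimised at B3LYP-D3(BJ)/def2-SVP in the gas phase; every other level is a single point on those geometries. What is open is this: how high is the barrier at the geometry's own level, what does each of the other levels give for it, and on which side of zero does the reaction energy stand at each of them?

As a convention, energies are given in electronic energy at B3LYP-D3(BJ)/def2-SVP in the gas phase, unless something else is named, and a barrier is counted from the separated molecules. At the geometry's own level the step has a barrier of 16.0 kcal/mol in electronic energy above the separated molecules at B3LYP-D3(BJ)/def2-SVP in the gas phase. The product side comes with a reaction energy of -6.2 kcal/mol in electronic energy between the separate, relaxed molecules of the two sides at B3LYP-D3(BJ)/def2-SVP in the gas phase.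

Now the level whose name stands closest to that one. It yields a barrier of 24.8 kcal/mol in electronic energy above the separated molecules at B3LYP/6-31G(d)//B3LYP-D3(BJ)/def2-SVP in the gas phase. Against the reference, going from B3LYP-D3(BJ)/def2-SVP to B3LYP/6-31G(d)//B3LYP-D3(BJ)/def2-SVP, in electronic energy in the gas phase, raises the barrier, counted from the separated molecules, by 8.8 kcal/mol. For the two sides of the equation this level has a reaction energy of 1.2 kcal/mol in electronic energy between the separate, relaxed molecules of the two sides at B3LYP/6-31G(d)//B3LYP-D3(BJ)/def2-SVP in the gas phase.

Next comes a level that keeps the basis set in which the structures were optimised. On the same geometries it yields a barrier of 17.8 kcal/mol in electronic energy above the separated molecules at ωB97X-D/def2-SVP//B3LYP-D3(BJ)/def2-SVP in the gas phase. As for the shift, going from B3LYP-D3(BJ)/def2-SVP to ωB97X-D/def2-SVP//B3LYP-D3(BJ)/def2-SVP, in electronic energy in the gas phase, raises the barrier, counted from the separated molecules, by 1.8 kcal/mol. The accompanying value for the product side is a reaction energy of -12.1 kcal/mol in electronic energy between the separate, relaxed molecules of the two sides at ωB97X-D/def2-SVP//B3LYP-D3(BJ)/def2-SVP in the gas phase.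

Two levels with the other basis set remain. One of them assigns the step a barrier of 18.7 kcal/mol in electronic energy above the separated molecules at M06-2X/def2-TZVP//B3LYP-D3(BJ)/def2-SVP in the gas phase. Here going from B3LYP-D3(BJ)/def2-SVP to M06-2X/def2-TZVP//B3LYP-D3(BJ)/def2-SVP, in electronic energy in the gas phase, raises the barrier, counted from the separated molecules, by 2.7 kcal/mol. It goes with a reaction energy of -8.7 kcal/mol in electronic energy between the separate, relaxed molecules of the two sides at M06-2X/def2-TZVP//B3LYP-D3(BJ)/def2-SVP in the gas phase.

The remaining level, again on the same geometries, leaves a barrier of 14.3 kcal/mol in electronic energy above the separated molecules at PBE0-D3(BJ)/def2-TZVP//B3LYP-D3(BJ)/def2-SVP in the gas phase. It is paired with a reaction energy of -12.3 kcal/mol in electronic energy between the separate, relaxed molecules of the two sides at PBE0-D3(BJ)/def2-TZVP//B3LYP-D3(BJ)/def2-SVP in the gas phase. Relative to the geometry's own level, going from B3LYP-D3(BJ)/def2-SVP to PBE0-D3(BJ)/def2-TZVP//B3LYP-D3(BJ)/def2-SVP, in electronic energy in the gas phase, lowers the barrier, counted from the separated molecules, by 1.7 kcal/mol.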